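How far along its path does the saddle point of this step lie, and does the step go with others of its class?

Let us begin at the reactant end of the path, before any bond has started to change, with the reaction as drawn: `CC(C)[C:4](C)=[C:3]=O.C[CH:2]=[O:7]>>CC(C)[C@@:4]1(C)[C:3](=O)[O:7][C@H:2]1C`. As drawn, from left to right, this step is a [2+2] cycloaddition of a ketene with a carbonyl compound to a beta-lactone.

Take the two molecules one at a time, as they stand at this end. The ketene is `CC(C)[C:4](C)=[C:3]=O`. Its central carbon, C3, holds a double bond to its own oxygen and a second double bond to C4, and it bears nothing else. C4 bears two groups, a methyl group and an isopropyl group, and it has no hydrogen. The branch carbon of that isopropyl group stands right next to C4 and carries two methyl groups and a hydrogen.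

The carbonyl compound is acetaldehyde, `C[CH:2]=[O:7]`. Its carbon, C2, holds a double bond to O7 and bears a methyl group and a hydrogen. O7 bears nothing else.

Now read across the arrow, one bond at a time. C4-C2 forms, joining the outer carbon of the ketene to the carbon of the aldehyde. C3-O7 forms, joining the central carbon of the ketene to the oxygen of the aldehyde. C4-C3 drops to a single bond. C2-O7 drops to a single bond. Two bonds form in this step, and none breaks outright.

The product is `CC(C)[C@@:4]1(C)[C:3](=O)[O:7][C@H:2]1C`. It holds a four-membered ring of three carbons and one oxygen. Walk round that ring and you meet C4, C3, O7 and C2, and then you are back at C4. C3 keeps its own oxygen as a carbonyl oxygen outside the ring. C4 still bears its methyl and isopropyl groups, and all four of its neighbours are now carbons. C2 still bears its methyl group and its hydrogen. As drawn, C4 and C2 are both stereocentres, each with a defined configuration.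

So, along the path, watch two pairs of atoms: C4 with C2, and C3 with O7, each pair starting out in separate molecules.

A bond's progress is the share made of its change in Wiberg bond order from end to end of the path; the energies, electronic, in the gas phase, at B3LYP-D3(BJ)/def2-SVP, count from the complex of the two partners. 28.0 kcal/mol is the barrier, -25.3 kcal/mol the reaction energy. At the saddle point C4-C2 measures 2.30 Å (bond order 0.30) and C3-O7 measures 1.85 Å (bond order 0.38). The 342 steps of its class, computed alike, have a median of 34% for how far the two forming bonds have come at the saddle point, and eight of ten lie between 29% and 41%; here it is 34% on the mean: this step lies inside that span. Up to a reaction energy of -30.7 kcal/mol, their median, these steps make up the more downhill half, with saddle points at a median of 32%; the other half at 36%: 4 points apart, the more downhill half the less far along, but step by step the tie is weak (a correlation of +0.33 between reaction energy and progress; under +0.50): in this class the two halves do not part clearly; this step is of the less downhill half. Three classes computed alike, in the order of their median reaction energies, each with that median and with the median of how far the bonds have come at its saddle points: 233 steps of the kind a 1,3-dipolar cycloaddition of a diazo compound to an alkyne: -44.0 kcal/mol, 27%; this step's own class, 342 steps: -30.7 kcal/mol, 34%; 152 steps of the kind a [1,5]-sigmatropic shift of a silyl group around a cyclopentadiene ring: +1.4 kcal/mol, 51%. On a next step of this step's class allow for 7 points to either side of the class's median: eight of ten or more of its steps lie within that.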